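The ethyl member is drawn as `CC[C:9]#[N+:8][O-:4].CS[CH:3]=[CH2:7]>>CC[C:9]1=[N:8][O:4][C@@H:3](SC)[CH2:7]1`, and the 2-chlorophenyl member as `Clc1ccccc1[C:9]#[N+:8][O-:4].CS[CH:3]=[CH2:7]>>CS[C@H:3]1[O:4][N:8]=[C:9](c2ccccc2Cl)[CH2:7]1`. As drawn, from left to right, either reaction is a 1,3-dipolar cycloaddition of a nitrile oxide to an alkene.

Both the ethyl member and the 2-chlorophenyl member use the same alkene, methyl vinyl sulfide, `[CH2:7]=[CH:3]SC`, in which C3 carries the methylsulfanyl group and C7 is the methylene end of the double bond. Both also use the same reacting unit in the nitrile oxide: C9 is triply bonded to the positively charged N8, which carries the negatively charged O4. In each reaction two bonds form, C9-C7 and O4-C3, and no bond breaks as drawn. C7-C3 drops to a single bond, and C9-N8, drawn triple in the nitrile oxide, is drawn double in the product. The one group that differs stands on C9, an atom that takes on a new bond. The ethyl member has an ethyl group there, attached through its methylene carbon. The 2-chlorophenyl member has a benzene ring attached through one ring carbon, with chlorine on the adjacent ring carbon. Each product contains a five-membered ring of C9, N8, O4, C3 and C7. In that ring the methylsulfanyl group stands on C3, beside O4, and C7 is a methylene carbon between C3 and C9.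

The energies at both levels rest on the geometries optimised at B3LYP-D3(BJ)/def2-SVP; which barrier is the lower is said only for gaps over 1.0 kcal/mol; a barrier means, for both members, the height above the separated molecules; electronic energy and the gas phase hold for every barrier here. The ethyl member's barrier stands at 12.3 kcal/mol and the 2-chlorophenyl member's at 13.9 kcal/mol at B3LYP/def2-SVP: the ethyl member has the lower one, by 1.6 kcal/mol. For the ethyl member the barrier at B3LYP-D3(BJ)/def2-SVP is 5.9 kcal/mol, for the 2-chlorophenyl member it is 6.4 kcal/mol; with 0.5 kcal/mol between the two, the barriers are too close to call. Going from B3LYP/def2-SVP to B3LYP-D3(BJ)/def2-SVP, the barrier of the ethyl member moves by -6.4 kcal/mol, that of the 2-chlorophenyl member by -7.5 kcal/mol; the 2-chlorophenyl member's barrier less the ethyl member's makes a gap of +1.6 kcal/mol before the change and of +0.5 kcal/mol after, a move of 1.1 kcal/mol. With 781 pairs of 884 reactions of this class counted, by size, the median move is 7.6 kcal/mol for a barrier and 0.5 kcal/mol for a gap, and eight gaps of ten move by 1.2 kcal/mol or less; among the 420 pairs with a called gap at B3LYP/def2-SVP the order is the same at B3LYP-D3(BJ)/def2-SVP for 353, the other way round for 8 and too close to call for 59; the count holds this pair too. If a further pair of this class is in question, take the gap at B3LYP/def2-SVP as the estimate of the gap at B3LYP-D3(BJ)/def2-SVP, usually to within 1.2 kcal/mol; against a gap's 0.5 kcal/mol, a barrier's own median move is 7.6 kcal/mol: twice as much or more; none of these numbers says how accurate either level is. For this pair the gap's move is 1.1 kcal/mol: within the 1.2 kcal/mol of eight in ten; the pair's order, called at B3LYP/def2-SVP, comes too close to call at B3LYP-D3(BJ)/def2-SVP.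

How often such an estimate holds was counted on some computed cases of the class; for further cases it may hold less often.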